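`O=[C:3]=[CH2:7].C[Si](C)(C)[C:9](C)=[C:6]=O`

Which bonds have to be made and which broken among C7, C3, C9 and C6? Read them off the labels in the reaction as drawn: `O=[C:3]=[CH2:7].C[Si](C)(C)[C:9](C)=[C:6]=O>>C[Si](C)(C)[C@:9]1(C)[C:3](=O)[CH2:7][C:6]1=O`. The step drawn here, read from left to right, is a [2+2] cycloaddition of two ketenes to a cyclobutane-1,3-dione.

Take the new bonds. C7-C6 forms, and C3-C9 forms, and these are the two bonds you have to make. What has to break? No bond is lost outright in this drawing. C7-C3 drops to a single bond, and C9-C6 drops to a single bond.

Now, what are the two molecules? One is ketene itself, `[CH2:7]=[C:3]=O`: C3 is doubly bonded to oxygen and to C7, and C7 carries two hydrogens. The other is `C[C:9](=[C:6]=O)[Si](C)(C)C`, also a ketene, with C6 doubly bonded to oxygen and to C9. Here C9 carries a methyl group and a trimethylsilyl group, and it bears no hydrogen.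

So each molecule brings one carbon that holds oxygen, C3 and C6, and one end carbon, C7 and C9. How do they pair up? Look at the labels again: C7 bonds to C6 of the partner, and C9 bonds to C3 of the partner, so each end carbon meets the oxygen-bearing carbon of the other molecule.

What do you get? You get `C[C:9]1([Si](C)(C)C)[C:3](=O)[CH2:7][C:6]1=O`, with a new four-membered carbon ring that runs C9, C3, C7, C6. In that ring C3 and C6 are carbonyl carbons, C7 is a methylene group between them, and C9 holds the methyl and trimethylsilyl groups.

Counted from the separated molecules: electronic energies, gas phase, geometries from B3LYP-D3(BJ)/def2-SVP throughout. This step's barrier is 24.7 kcal/mol at B3LYP-D3(BJ)/def2-SVP and 29.9 kcal/mol at ωB97M-V/def2-TZVP: it moves by +5.2 kcal/mol. That move has a median of +4.6 kcal/mol in its class (99 steps computed alike) and runs from +3.6 kcal/mol to +5.9 kcal/mol in eight of ten: this step lies inside that span. The barrier at B3LYP-D3(BJ)/def2-SVP with the class's median added came within 1.3 kcal/mol of the barrier at ωB97M-V/def2-TZVP in eight of ten or more of these steps: allow for as much on a next step of the class. On this step itself 24.7 kcal/mol with the median added gives 29.3 kcal/mol, 0.6 kcal/mol from the 29.9 kcal/mol at ωB97M-V/def2-TZVP: within that allowance.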